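Bonds to make and break in `C[N-:3][N+:4]#[C:2]C(F)(F)F.C[C:6](c1ccoc1)=[O:9]>>C[N:3]1[N:4]=[C:2](C(F)(F)F)[O:9][C@@:6]1(C)c1ccoc1`: C2-O9 and N3-C6 have to form, C2-N4 drops from a triple to a double bond, O9-C6 drops to a single bond, and nothing is cut outright. The step drawn here, read from left to right, is a 1,3-dipolar cycloaddition of a nitrile imine to a carbonyl group.

One molecule is the nitrile imine `C[N-:3][N+:4]#[C:2]C(F)(F)F`. Its three reacting atoms make a chain: N3, N4, C2. N3 carries a methyl group and the formal negative charge. N4 carries the formal positive charge and has no substituent of its own; its neighbours are N3 and C2. C2 is the carbon of the triple bond, and its one substituent is a trifluoromethyl group.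

The other molecule is the ketone `C[C:6](=[O:9])c1ccoc1`. Its carbonyl carbon C6 carries a methyl group and a furan ring. That ring is joined to C6 through a ring carbon one atom removed from the ring oxygen. O9 is the carbonyl oxygen, with C6 as its one neighbour. None of the reacting atoms in either molecule carries a hydrogen.

The two ends of the chain meet the two ends of the carbonyl group: C2 pairs with O9, and N3 pairs with C6. At the saddle point the reacting atoms form a ring of five atoms.

Now the product, `C[N:3]1[N:4]=[C:2](C(F)(F)F)[O:9][C@@:6]1(C)c1ccoc1`. Its ring runs N3, N4, C2, O9, C6 and back to N3, and it has no formal charges. N3 has three neighbours: its methyl group, N4 and C6. N3-N4 is a single bond as drawn on both sides of the arrow. The double bond in the ring joins N4 and C2. C2 keeps its trifluoromethyl group, and O9 links it to C6. C6 has four different neighbours: O9, N3, the methyl group and the furan ring. The product is drawn with one configuration at that carbon. The furan ring itself is drawn unchanged from ketone to product.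

Energies are electronic, at B3LYP-D3(BJ)/def2-SVP in the gas phase, counted from the complex of the two partners; how far a bond has come means the share made of its change in Wiberg bond order between the path's two ends. 13.4 kcal/mol up to the saddle point, -39.5 kcal/mol from end to end of the path. At the saddle point C2-O9 measures 1.93 Å (bond order 0.33) and N3-C6 measures 2.35 Å (bond order 0.20). The 54 steps of its class, computed alike, have a median of 26% for how far the two forming bonds have come at the saddle point, and eight of ten lie between 25% and 29%; here it is 26% on the mean: this step lies at that median. Of these steps the half with a reaction energy of -42.9 kcal/mol or under has its saddle points at a median of 26%, the other half at 27%: within a point of each other: in this class the two halves do not part; this step is of the less downhill half. Three classes, computed alike and ordered by their median reaction energies, each with that median and, behind it, the median of how far the bonds have come at its saddle points: this step's class, 54 steps: -42.9 kcal/mol, 26%; a rearrangement of an isocyanide to a nitrile, 195 steps: -19.3 kcal/mol, 61%; an azide-tetrazole ring closure, 385 steps: +0.9 kcal/mol, 36%. On a next step of this step's class allow for 3 points to either side of the class's median: eight of ten or more of its steps lie within that. This step's reaction energy is better taken from ωB97M-V/def2-TZVP, which on the same geometries gives -48.6 kcal/mol. At ωB97M-V/def2-TZVP the median reaction energy for this step's class would be about -51 kcal/mol in place of -42.9 kcal/mol. At ωB97M-V/def2-TZVP the median reaction energy for the azide-tetrazole ring closure would be about -5 kcal/mol in place of +0.9 kcal/mol, so over half of the steps counted for it are downhill, not uphill.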